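I start with the groups drawn on the atoms that react, in this scheme: `C[C:1](=[O:8])[N-:6][N+:3]#[C:5]C(F)F>>C[c:1]1[o:8][c:5](C(F)F)[n:3][n:6]1`. As drawn, from left to right, this step is a ring closure of an N-acyl nitrile imine to a 1,3,4-oxadiazole. On the left, C1 carries a methyl group and a doubly bonded oxygen, O8, and its third neighbour is N6. N6 bears a formal negative charge and is bonded to N3. N3 bears a formal positive charge and is triple-bonded to C5. C5 carries a difluoromethyl group, a carbon with two fluorines and one hydrogen. The reactant is an open chain with no ring anywhere in it, with the methyl group at one end and the difluoromethyl group at the other. Reading the left side against the right, the atoms are the same on both sides: nothing joins and nothing leaves. One new bond forms, C5-O8, between the carbonyl oxygen and the carbon at the other end of the chain. No bond breaks. C1-O8 drops to a single bond. N6-C1 gains double-bond character. C5-N3, a triple bond on the left, is a ring bond on the right. The product is a ring of five atoms, with O8 between C1 and C5 and the two nitrogens bonded to each other, and it carries no formal charges. C1 keeps its methyl group and C5 its difluoromethyl group. Gas phase, electronic energies, barriers from the reactant at its lowest located minimum; the geometries come from B3LYP-D3(BJ)/def2-SVP. 8.0 kcal/mol at M06-2X/def2-TZVP, 5.1 kcal/mol at ωB97M-V/def2-TZVP: this step's barrier moves by -2.9 kcal/mol between the two. The 97 steps of its class computed alike show -3.2 kcal/mol in the median for that change, eight of ten between -3.4 kcal/mol and -3.1 kcal/mol: this step lies over the upper end of that span. Add the class's median to a barrier at M06-2X/def2-TZVP: in eight of ten or more of these steps the sum lay within 0.2 kcal/mol of the barrier at ωB97M-V/def2-TZVP; on a next step of the class allow for as much. On this step itself 8.0 kcal/mol with the median added gives 4.8 kcal/mol, 0.3 kcal/mol from the 5.1 kcal/mol at ωB97M-V/def2-TZVP: outside that allowance; taken as it is, the barrier at M06-2X/def2-TZVP misses that at ωB97M-V/def2-TZVP by 2.9 kcal/mol; this step is one of the 97 steps counted.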